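The tert-butyl member: `[CH2:2]=[O+:4][O-:7].CC(C)(C)[CH:6]=[CH2:8]>>CC(C)(C)[CH:6]1[CH2:2][O:4][O:7][CH2:8]1`

The 3-furyl member: `[CH2:2]=[O+:4][O-:7].c1cc([CH:6]=[CH2:8])co1>>c1cc([CH:6]2[CH2:2][O:4][O:7][CH2:8]2)co1`

The two reactions shown share their class: either one, taken from left to right as drawn, is a 1,3-dipolar cycloaddition of a carbonyl oxide to an alkene.

Each left-hand side holds the same carbonyl oxide, `[CH2:2]=[O+:4][O-:7]`, in which C2 is doubly bonded to O4, O4 carries a positive formal charge and O7 a negative one. Beside it stands an alkene with the double bond C6-C8. Each right-hand side holds one neutral molecule with a five-membered ring of three carbons and two oxygens, running through C6, C2, O4, O7 and C8. Two bonds form in both reactions, C2-C6 and O7-C8, and they close this ring. The C2-O4 double bond drops to a single bond, the C6-C8 double bond drops to a single bond, and the formal charges on O4 and O7 are gone. The one group that is changed is the substituent on C6. The tert-butyl member has `CC(C)(C)[CH:6]=[CH2:8]` on the left and `CC(C)(C)[CH:6]1[CH2:2][O:4][O:7][CH2:8]1` on the right, with a quaternary carbon bearing three methyl groups attached to C6. The 3-furyl member has `c1cc([CH:6]=[CH2:8])co1` on the left and `c1cc([CH:6]2[CH2:2][O:4][O:7][CH2:8]2)co1` on the right, with a furan ring attached to C6 through a ring carbon that is not bonded to the furan oxygen. On each side the group sits directly on C6, an atom whose bonds change: an alkene carbon on the left, and on the right a ring carbon bonded to C2 and C8.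

The same structures, those optimised at B3LYP-D3(BJ)/def2-SVP, are used at both levels; the four reaction energies are electronic energies, computed for the gas phase; which member has the lower, that is the more negative, reaction energy is said only for differences above 1.0 kcal/mol; one definition serves both members: right-hand side less left-hand side, taken between the separate, relaxed molecules of the two sides.

At B3LYP-D3(BJ)/def2-SVP the reaction energy of the tert-butyl member is -66.7 kcal/mol and that of the 3-furyl member -64.0 kcal/mol, so that the tert-butyl member lies 2.7 kcal/mol lower.

At B3LYP-D3(BJ)/def2-TZVP the tert-butyl member shows a reaction energy of -59.8 kcal/mol, the 3-furyl member one of -57.5 kcal/mol; the two differ by 2.3 kcal/mol, with the tert-butyl member the lower.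

On paper, the 3-furyl member's reaction forwards and the tert-butyl member's backwards add up to an exchange, whose energy is the 3-furyl member's reaction energy less the tert-butyl member's.

The tert-butyl member's reaction energy shifts by +6.9 kcal/mol between B3LYP-D3(BJ)/def2-SVP and B3LYP-D3(BJ)/def2-TZVP; the 3-furyl member's shifts by +6.5 kcal/mol; with its sign, the difference is +2.7 kcal/mol before and +2.3 kcal/mol after the change, 0.4 kcal/mol apart.

From 175 reactions of this class 196 pairs were formed and counted: signs aside, the median is 6.9 kcal/mol for a reaction energy's shift and 0.4 kcal/mol for a difference's change, and 0.9 kcal/mol bounds the change in eight pairs out of ten; a lower member is named at B3LYP-D3(BJ)/def2-SVP in 136 pairs; at B3LYP-D3(BJ)/def2-TZVP that member stays lower in 126, gives way in none, and the call is too close in 10; that count includes this pair.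

In the case of one more pair from this class, carry the difference at B3LYP-D3(BJ)/def2-SVP over unchanged; eight times out of ten the difference at B3LYP-D3(BJ)/def2-TZVP lies within 0.9 kcal/mol of that; in 126 of the 136 ranked pairs the lower member stays the same; the 0.4 kcal/mol of a difference compares with 6.9 kcal/mol for a reaction energy on its own: at least double; the counts compare one setting with the other and give no verdict on either level.

For this pair the rule is off by 0.4 kcal/mol, a miss within the 0.9 kcal/mol that covers eight pairs in ten; at B3LYP-D3(BJ)/def2-SVP as at B3LYP-D3(BJ)/def2-TZVP, the lower reaction energy belongs to the tert-butyl member.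

How often such an estimate holds was counted on some computed cases of the class; for further cases it may hold less often.

B3LYP-D3(BJ)/def2-TZVP puts the reaction energies too high: on the same geometries ωB97M-V/def2-TZVP gives -70.0 kcal/mol for the tert-butyl member and -68.4 kcal/mol for the 3-furyl member.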